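`C1(NC(=O)/C(N=1)=C/c1ccccc1)[N:5]1[CH2:2][CH2:4][CH2:6][C@H:1]([CH2:7]O)[CH2:3]1`

A: The part that moves is the ring C2-C4-C6-C1-C3-N5 in this molecule: `C1(NC(=O)/C(N=1)=C/c1ccccc1)[N:5]1[CH2:2][CH2:4][CH2:6][C@H:1]([CH2:7]O)[CH2:3]1`.

B: Four of its carbons, C2, C3, C4 and C6, are plain methylene groups. C1 is the stereocentre, and it carries C7, a hydroxymethyl group. C3 stands between C1 and N5.

A: N5 has no hydrogen. Besides C2 and C3, it is bonded to a carbon of the other ring, which holds a carbonyl group and a ring nitrogen and bears the benzylidene group with its phenyl ring. That whole unit rides on N5 while the ring beneath it folds.

B: And the event itself?

A: No bond forms or breaks: this is a piperidine ring passing out of its chair.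

B: Where do the geometries and energies come from?

A: OrbMol v2 (a neural network potential) yielded the coordinates and energies.

B: The drawing leaves the place of C7 open. In the starting chair, is it axial or equatorial?

A: The chair is the one in which C7 on C1 is axial. A chair with an axial group need not be the lower of the ring's two chairs.

B: Which shapes does this path join?

A: From the chair the ring moves to a twist-boat. The step stops short of the inverted chair, which was not calculated.

B: How far has the ring puckered at the saddle point, and what does N5 do along the path?

A: At the saddle point the ring's puckering amplitude comes to 0.55 Å; it is 0.54 Å in the chair and 0.75 Å in the twist-boat. The angle sum at N5 reads 353° at the transition state, against about 355° in the chair and about 360° in the twist-boat.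

B: What does the passage cost?

A: Gas-phase electronic energy is meant, counted from the starting form, if nothing else is said. The path crosses a 7.7 kcal/mol barrier in electronic energy. The path was followed from one starting conformer.

B: Where does the step end?

A: The step ends 1.3 kcal/mol above its start in electronic energy. That leaves 6.4 kcal/mol in electronic energy for the reverse step.

B: What stands behind these energies?

A: The potential mimics ωB97M-V/def2-TZVPD.

B: And what does the free energy say?

A: The step carries a free energy barrier of 8.0 kcal/mol at 298 K (Grimme's treatment of low modes). In free energy at 298 K the end lies at 1.2 kcal/mol against the start.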